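`[OH+]=C([CH:7]=[CH2:4])/[CH:8]=[CH:5]/Cl`

Notes to self on this ring closure, so I can pick it up again later. C4-C5 has to form, and it is the one new bond in the step. Nothing breaks outright in the drawing. C4-C7 drops to a single bond, and C8-C5 drops to a single bond, as does the carbon-oxygen double bond. The whole change is `[OH+]=C([CH:7]=[CH2:4])/[CH:8]=[CH:5]/Cl>>OC1=[CH:8][C@@H:5](Cl)[CH2:4][CH+:7]1`.

Start with the reactant, `[OH+]=C([CH:7]=[CH2:4])/[CH:8]=[CH:5]/Cl`. It is an open chain. The middle carbon carries an oxygen, and that oxygen also carries a hydrogen and the formal positive charge. On one side of the middle carbon stands C7, double-bonded to the methylene end C4. On the other side stands C8, double-bonded to C5, and C5 bears the chlorine. So C4 and C5 are the two ends of the carbon chain, and joining them closes a ring.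

Now the product, `OC1=[CH:8][C@@H:5](Cl)[CH2:4][CH+:7]1`. It is a five-membered ring. Going round it, I meet the carbon with the hydroxyl group, then C8, C5, C4 and C7, and then I am back at the start. The carbon with the hydroxyl group is now double-bonded to C8. C5 holds the chlorine and is a stereocentre, C4 is a ring methylene, and the formal positive charge is drawn on C7.

Open questions for the path. How high is the barrier? Where along the path does the transition state lie? How long is the new bond at the top? Does the profile pass one maximum or several?

Conventions, so I do not have to look them up again: energies are given in electronic energy at B3LYP-D3(BJ)/def2-SVP in the gas phase, unless something else is named, and a barrier is counted from the minimum at the reactant end of the path. Also, the bond orders are of Wiberg's kind, in the IAO basis.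

Begin at the reactant side of the path and look at the gap between the two chain ends. In the calculation, at 1% of the stretch of the path in which the bonds change the electronic energy at B3LYP-D3(BJ)/def2-SVP in the gas phase is 8.9 kcal/mol above the minimum at the reactant end of the path, with C4-C5 at 2.64 Å (bond order 0.08).

Next, go to the top of the path and settle its position. The transition state lies at 59% of the stretch of the path in which the bonds change, and judged by how far the bond changes have come, the transition state is central. Where does the new bond reach the middle of its change? C4-C5 is half changed at 60% of the stretch of the path in which the bonds change.

Now the atoms at the saddle point itself, with the same gap in view. In the optimised structure, at 59% of the stretch of the path in which the bonds change the electronic energy at B3LYP-D3(BJ)/def2-SVP in the gas phase is 21.4 kcal/mol above the minimum at the reactant end of the path, with C4-C5 at 2.01 Å (bond order 0.49).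

The climb to this saddle point comes out as a barrier in electronic energy above the minimum at the reactant end of the path at B3LYP-D3(BJ)/def2-SVP in the gas phase that comes to 21.4 kcal/mol. Alongside it stands a barrier in electronic energy above the minimum at the reactant end of the path at ωB97M-V/def2-TZVP//B3LYP-D3(BJ)/def2-SVP in the gas phase that comes to 20.0 kcal/mol.

Then move on toward the ring and read the same gap once more: at 75% of the stretch of the path in which the bonds change the electronic energy at B3LYP-D3(BJ)/def2-SVP in the gas phase is 18.0 kcal/mol above the minimum at the reactant end of the path, with C4-C5 at 1.80 Å (bond order 0.72).

Last question, the profile as a whole: the path has a single stage.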